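`CC[S@@:5](=O)[O:6][CH2:1][C:7]#[C:9]C1OCCO1`

Five reacting atoms form the ring in which the bonds change, S5, O6, C1, C7 and C9, and the step as drawn is `CC[S@@:5](=O)[O:6][CH2:1][C:7]#[C:9]C1OCCO1>>CC[S:5](=O)(=[O:6])[C:9](C1OCCO1)=[C:7]=[CH2:1]`. As drawn, from left to right, this step is a [2,3] rearrangement of a propargyl sulfinate to an allenyl sulfone. In the reactant, S5 carries an ethyl group and a doubly bound oxygen, and it is joined through O6 to the methylene carbon C1. C1 stands on C7, and the triple bond runs from C7 to C9, which bears the dioxolane ring. S5 is drawn as a stereocentre in the reactant and as none in the product.

Reading across the arrow, the new bond C9-S5 forms and C1-O6 breaks. The drawing also asks for changes among the bonds that remain: C9-C7 drops to a double bond, C7-C1 rises to a double bond, and O6-S5 rises to a double bond. O6 thus stays on sulfur throughout, and the three carbons end as an allene with sulfur and the dioxolane ring on C9.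

The drawing leaves several matters open. Does an intermediate interrupt the path? Which bond changes sooner, the one forming at sulfur or the one breaking at C1? How far has each come at the transition state, and how does charge move between the atoms of the new bond?

The path has a single stage. Its saddle point, with a single imaginary frequency of 310i cm-1, has C9-S5 at 1.91 Å and C1-O6 at 1.70 Å at the transition state. The reference lengths are C1-O6 at 1.43 Å at the reactant end of the path and C9-S5 at 1.83 Å at the product end of the path. Bond orders are Wiberg bond orders in the IAO basis and charges are IAO charges, at B3LYP-D3(BJ)/def2-SVP. The optimised saddle point has a bond order of 0.65 for C9-S5 at the transition state and a bond order of 0.60 for C1-O6. Set against the two ends of the path, C9-S5 stands at 89% of its change in bond order, and C1-O6 stands at 36% of its change in bond order. Along the path C9-S5 changes before C1-O6. The two bonds are also characterised by a synchronicity of 0.57 at the transition state.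

Where does this place the saddle point between reactant and product? On average the two forming and breaking bonds stand at 63% of their change in bond order at the transition state, and the transition state is late. Which of the two bonds carries the motion through the saddle point? Of the stretching of the two forming and breaking bonds in the imaginary mode, C1-O6 makes up 100%.

On the charges, the sulfur atom goes from a charge of 1.22 e on S5 at the reactant end of the path to a charge of 1.68 e on S5 at the transition state. Its new partner C9 goes from a charge of -0.07 e on C9 at the reactant end of the path to a charge of -0.25 e on C9 at the transition state.

How high is the climb, and where does the step end? Here the level is PBE0-D3(BJ)/def2-SVP//B3LYP-D3(BJ)/def2-SVP in the gas phase, energies are told in electronic energy and a barrier is measured from the reactant at its lowest located minimum, save where something else is named. The calculation gives a 23.5 kcal/mol barrier above the reactant at its lowest located minimum, in electronic energy at PBE0-D3(BJ)/def2-SVP//B3LYP-D3(BJ)/def2-SVP in the gas phase. The computed path closes with a reaction energy that comes to -7.3 kcal/mol between the reactant and the product, each at its lowest located minimum, in electronic energy at PBE0-D3(BJ)/def2-SVP//B3LYP-D3(BJ)/def2-SVP in the gas phase. A basis as small as def2-SVP describes oxidised sulfur poorly. For steps of this kind the more reliable ωB97M-V/def2-TZVP puts the reaction energy about 9 kcal/mol lower than PBE0-D3(BJ)/def2-SVP does, which would make it about -16 kcal/mol for this step.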